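Look first at what sits on the reacting atoms. The open chain is `C=[C:6]=[N:1]/[N:7]=[C:5](/C)O`. C6 is the middle carbon of a cumulated unit: on one side it carries a terminal methylene group, on the other it is doubly bonded to N1. N1 is joined by a single bond to N7, and N7 is doubly bonded to C5. C5 bears a methyl group and a hydroxyl group. The product is `C=[C:6]1[N:1]=[N:7][C:5]1(C)O`, a ring of four atoms as drawn, with the methylene group left outside it.

Which bonds must change? C5-C6 forms, and that is the only new bond. C5-N7 drops to a single bond, N7-N1 rises to a double bond, and N1-C6 drops to a single bond. The four reacting atoms make a ring of four at the transition state.

What would you say from the structures alone? The forecaster reasoned that C6 would take up electron density and, mistakenly, that C5 would supply it with the push of its hydroxyl and methyl groups (the hydroxyl in fact pushes density onto N7, and C5 is the electrophilic end of C5-N7). It thought that this supposed pairing should ease the closure. The forecaster argued that squeezing an open conjugated chain into so small a ring should nevertheless cost a great deal of energy, so it expected a high barrier. The forecaster assumed that the product would lie above the open chain in energy, and it inferred that the transition state should look like the product and come late. The forecaster pictured one bond forming with the electrons reorganising alongside it and no intermediate, so the path should run in one stage.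

Now walk along the path. Two conventions come in here: by bond order is meant the Wiberg bond order in the IAO basis, and what follows is electronic energy at B3LYP-D3(BJ)/def2-SVP in the gas phase wherever nothing else is named, with each barrier counted from the minimum at the reactant end of the path.

Where do C5 and C6 stand at the start of the stretch? In the calculation, 2% into the stretch of the path in which the bonds change, the electronic energy at B3LYP-D3(BJ)/def2-SVP in the gas phase stands at 49.7 kcal/mol above the minimum at the reactant end of the path; C5-C6 is 2.34 Å long (bond order 0.12).

Where is the top? By the computed path, the transition state lies at 34% of the stretch of the path in which the bonds change. The climb to it comes out as a barrier of 63.0 kcal/mol in electronic energy above the minimum at the reactant end of the path at B3LYP-D3(BJ)/def2-SVP in the gas phase. A single-point energy on the same geometry gives a barrier of 62.4 kcal/mol in electronic energy above the minimum at the reactant end of the path at ωB97M-V/def2-TZVP//B3LYP-D3(BJ)/def2-SVP in the gas phase. On the height: the blind forecast of 38.0 kcal/mol for the barrier in electronic energy above the minimum at the reactant end of the path at B3LYP-D3(BJ)/def2-SVP in the gas phase came out 25.0 kcal/mol too low. The blind forecast that the transition state would be late does not hold: judged by how far the bond changes have come, the transition state is central.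

Keep your eye on the new bond beyond the top. On the product side, 76% into the stretch of the path in which the bonds change, the electronic energy at B3LYP-D3(BJ)/def2-SVP in the gas phase stands at 45.9 kcal/mol above the minimum at the reactant end of the path; C5-C6 is 1.84 Å long (bond order 0.82).

And the course of the path as a whole? Here the blind forecast that the path would run in one stage holds: the path has a single stage.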